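What can be read off before anything is computed? In `COC/[C:6](C)=[S+:8]/[O-:2]` the carbon C6 carries a methyl group and a methoxymethyl group and is doubly bonded to S8, which bears a formal positive charge, and S8 is joined to O2, which bears a formal negative charge. In `c1coc([C:5]#[CH:9])n1` the terminal carbon C9 carries its hydrogen, and C5 carries the oxazole ring through the ring carbon that lies between the ring oxygen and the ring nitrogen.

What must change? Each path needs two new bonds, one from C6 and one from O2. C6-S8 drops to a single bond, and C5-C9, drawn triple in the reactant, is drawn double in the product. The open question is which alkyne carbon goes to which end. On the substituted carbon at carbon path, `COC/[C:6](C)=[S+:8]/[O-:2].c1coc([C:5]#[CH:9])n1>>COC[C@:6]1(C)[S:8][O:2][CH:9]=[C:5]1c1ncco1`, C6-C5 and O2-C9 form, and the product is `COC[C@:6]1(C)[S:8][O:2][CH:9]=[C:5]1c1ncco1`, with the oxazole ring on the ring carbon bonded to C6. On the substituted carbon at oxygen path, `COC/[C:6](C)=[S+:8]/[O-:2].c1coc([C:5]#[CH:9])n1>>COC[C@:6]1(C)[S:8][O:2][C:5](c2ncco2)=[CH:9]1`, C6-C9 and O2-C5 form, and the product is `COC[C@@:6]1(C)[CH:9]=[C:5](c2ncco2)[O:2][S:8]1`, with the oxazole ring on the ring carbon bonded to O2. Either way the drawn ring has five atoms: C6, S8, O2 and the two former alkyne carbons.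

What did a forecaster make of this fork, with the structures alone in front of it? The forecaster reasoned that a bond from C6 to C5 would force the groups on C6 against the oxazole ring. It thought that this would cost energy through eclipsing and a distorted angle of approach. It expected that C6 would reach the bare C9 freely, and that the small O2 would reach C5 comfortably. It reasoned that the oxazole ring would polarise the alkyne and leave C9 as the electrophilic carbon. It argued that C6 would pair naturally with that carbon. The forecaster expected that the substituted carbon at oxygen path would have the lower barrier, and it guessed a figure for the gap.

Barriers are counted from the separated molecules; unless something else is named they are given in electronic energy, in the gas phase, at ωB97M-V/def2-TZVP//B3LYP-D3(BJ)/def2-SVP. As to the ordering of the two paths, the blind forecast that the substituted carbon at oxygen path would have the lower barrier does not hold: the barrier in electronic energy above the separated molecules at ωB97M-V/def2-TZVP//B3LYP-D3(BJ)/def2-SVP in the gas phase on the substituted carbon at oxygen path, 23.7 kcal/mol, is higher than that on the substituted carbon at carbon path, 19.2 kcal/mol. The blind forecast of 3.0 kcal/mol for the gap by which the substituted carbon at oxygen path would lie below the other, both barriers taken in electronic energy above the separated molecules at ωB97M-V/def2-TZVP//B3LYP-D3(BJ)/def2-SVP in the gas phase, came out 7.5 kcal/mol too large.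

How wide is the gap itself? In the calculation, the barrier in electronic energy above the separated molecules at ωB97M-V/def2-TZVP//B3LYP-D3(BJ)/def2-SVP in the gas phase of the substituted carbon at oxygen path lies 4.5 kcal/mol above that of the substituted carbon at carbon path, and the substituted carbon at carbon path is favoured over the substituted carbon at oxygen path, of the paths computed. And the barriers from the geometry calculation itself? The barrier in electronic energy above the separated molecules at B3LYP-D3(BJ)/def2-SVP in the gas phase on the substituted carbon at oxygen path, 12.4 kcal/mol, is higher than that on the substituted carbon at carbon path, 7.7 kcal/mol. What of the two products? The reaction energy in electronic energy between the separate, relaxed molecules of the two sides at ωB97M-V/def2-TZVP//B3LYP-D3(BJ)/def2-SVP in the gas phase on the substituted carbon at carbon path, -57.0 kcal/mol, is lower than that on the substituted carbon at oxygen path, -52.6 kcal/mol.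

What has to be known next is what the two saddle points look like. By bond order is meant the Wiberg bond order in the IAO basis, by charge the IAO charge, at B3LYP-D3(BJ)/def2-SVP. In both, the reacting atoms form a ring of five atoms. Where do the new bonds stand? The optimised structures have C6-C5 at 2.47 Å and O2-C9 at 1.91 Å at the transition state of the substituted carbon at carbon path, against C6-C9 at 2.07 Å and O2-C5 at 2.46 Å at the transition state of the substituted carbon at oxygen path. How far along the path do these structures lie? The transition state is early in both paths. How do the two new bonds of the substituted carbon at oxygen path stand to each other? C6-C9 is further along than O2-C5 at the transition state of the substituted carbon at oxygen path.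

What of the oxygen end, drawn with a formal negative charge in the reactant? The charge on O2 at the transition state of the substituted carbon at oxygen path, -0.73 e, is more negative than that at the transition state of the substituted carbon at carbon path, -0.65 e. Does the charge on O2 at the transition state go along with the barrier here?

In this pair the lower barrier in electronic energy above the separated molecules at ωB97M-V/def2-TZVP//B3LYP-D3(BJ)/def2-SVP in the gas phase goes with the less negative charge on O2 at the transition state.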